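What has to be known about the step `COC(=O)[CH-:5][S@@+:8](C)[CH2:6][C:1](C)=[CH2:3]>>COC(=O)[C@H:5]([CH2:3][C:1](C)=[CH2:6])[S:8]C`? The forecaster reasoned that the negative charge on C5 and the positive charge on S8 would both vanish as a neutral thioether formed. The step drawn here, read from left to right, is a [2,3]-sigmatropic rearrangement of an allylic sulfonium or ammonium ylide. In the drawing, C5 carries the ester group and S8 carries a methyl group and the chain through C6. C1 carries a second methyl group and stands between C6 and the methylene end C3. The changes can be read off the two sides: C3-C5 forms and C6-S8 breaks, while C1-C6 rises to a double bond and C3-C1 drops to a single bond.

How high should the climb be? The forecaster argued that the ester group should spread out the carbanion and steady the reactant. That should push the barrier above the barrier of a bare ylide. It reasoned that sulfur would leave readily because its bond to C6 would be long and weak. It expected a downhill step, with a zwitterion giving way to a neutral molecule that would hold one more carbon-carbon sigma bond. The forecaster judged that weighing these effects would give one figure for the barrier.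

What should the bonds look like at the top? The forecaster expected C3-C5 to remain long, since two carbons should be only partly bonded at that point. It expected C6-S8 to be clearly stretched from its normal length. And where on the path should that top lie? The forecaster reasoned that bond making and bond breaking would be about equally advanced. It reasoned that the exothermicity would be moderate rather than extreme, and it concluded that the transition state would sit centrally.

Each of these questions now needs a number, and every energy needs its terms fixed: energies are given in electronic energy at PBE0-D3(BJ)/def2-TZVP//B3LYP-D3(BJ)/def2-SVP in the gas phase and a barrier is counted from the reactant at its lowest located minimum, unless something else is named. What does the whole step come to? From end to end the calculation arrives at a reaction energy of -31.2 kcal/mol in electronic energy between the reactant and the product, each at its lowest located minimum at PBE0-D3(BJ)/def2-TZVP//B3LYP-D3(BJ)/def2-SVP in the gas phase. Could the surroundings move the climb? At B3LYP-D3(BJ)/def2-SVP, in electronic energy, the SMD (solvation model based on density) continuum model of acetonitrile in place of the gas phase raises the barrier, counted from the reactant at its lowest located minimum, by 1.6 kcal/mol. And a medium of another kind? At B3LYP-D3(BJ)/def2-SVP, in electronic energy, the SMD (solvation model based on density) continuum model of toluene in place of the gas phase moves the barrier, counted from the reactant at its lowest located minimum, by 0.2 kcal/mol: the two values count as about the same. How much of the height hangs on the method chosen? One set of structures, the saddle point and the minima on both sides as optimised at B3LYP-D3(BJ)/def2-SVP, gives a barrier in electronic energy above the reactant at its lowest located minimum in the gas phase of 8.8 kcal/mol at B3LYP-D3(BJ)/def2-SVP, 14.4 kcal/mol at M06-2X/6-311+G(d,p), 12.0 kcal/mol at PBE0-D3(BJ)/def2-SVP, 15.2 kcal/mol at ωB97X-D/def2-SVP and 14.5 kcal/mol at PBE0-D3(BJ)/def2-TZVP. On the height itself, the blind forecast of 16.0 kcal/mol for the barrier in electronic energy above the reactant at its lowest located minimum at PBE0-D3(BJ)/def2-TZVP//B3LYP-D3(BJ)/def2-SVP in the gas phase proved 1.5 kcal/mol too high, which counts as a hit.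

Is this top a true saddle on a single path? The optimised structure has a single imaginary frequency of 227i cm-1, and the path runs in one stage.

What are the distances at that saddle? The forming bond ends the path with a C3-C5 distance of 1.53 Å at the product end of the path, and the saddle point shows a C3-C5 distance of 2.60 Å at the transition state. The forecast of 2.35 Å for C3-C5 proved 0.25 Å too short. The breaking bond starts the path with a C6-S8 distance of 1.90 Å at the reactant end of the path, and the saddle point shows a C6-S8 distance of 2.43 Å at the transition state. The forecast of 2.30 Å for C6-S8 proved 0.13 Å too short, which counts as a hit.

The last question needs two terms fixed: the charges are IAO charges and the bond orders are of Wiberg's kind, in the IAO basis, at B3LYP-D3(BJ)/def2-SVP. How far has each bond come? The saddle point carries a C3-C5 bond order of 0.22 at the transition state and a C6-S8 bond order of 0.36. In the allyl chain the same structure carries a C1-C6 bond order of 1.36 and a C3-C1 bond order of 1.57. Put as progress along the path, C3-C5 has made 21% of its change in bond order, and C6-S8 has made 56% of its change in bond order. By this measure bond breaking runs ahead of bond making, whereas the forecaster had expected the two to be about equally advanced. On average the two forming and breaking bonds stand at 39% of their change in bond order. The blind forecast that the transition state would be central does not hold: the transition state is early.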